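`COC(OC)[C@H:9]([C:1]#[CH:3])[O:8][S:2]C`

I start from the ring of reacting atoms at the saddle point: five atoms, C3, C1, C9, O8 and S2, in the step `COC(OC)[C@H:9]([C:1]#[CH:3])[O:8][S:2]C>>COC(OC)[CH:9]=[C:1]=[CH:3][S@:2](C)=[O:8]`. In the reactant C9 carries O8 and the alkyne carbon C1, and it also bears the carbon with the two methoxy groups. O8 is bonded to S2, and S2 carries a methyl group. C1 and C3 share the triple bond, and C3 is the terminal carbon. Now I read across the arrow. C3-S2 forms. C9-O8 breaks. C1-C9 rises to a double bond. O8-S2 rises to a double bond. C3-C1 drops to a double bond.

The step drawn here, read from left to right, is a [2,3]-sigmatropic rearrangement of a propargylic sulfenate to an allenyl sulfoxide.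

I take the geometries from B3LYP-D3(BJ)/def2-SVP. The saddle point and the minima on both sides were optimised there. Every other level is a single point on those geometries. Two questions are open. How far does each other level shift the barrier? And how high is the barrier at each level?

Unless something else is named, barriers are counted from the reactant at its lowest located minimum and given in electronic energy, in the gas phase, at B3LYP-D3(BJ)/def2-SVP.

I take the shifts one level at a time. I begin with a change of basis set alone: going from B3LYP-D3(BJ)/def2-SVP to B3LYP-D3(BJ)/def2-TZVP//B3LYP-D3(BJ)/def2-SVP, in electronic energy in the gas phase, lowers the barrier, counted from the reactant at its lowest located minimum, by 4.9 kcal/mol. Now I swap the functional and keep the basis set: going from B3LYP-D3(BJ)/def2-SVP to PBE0-D3(BJ)/def2-SVP//B3LYP-D3(BJ)/def2-SVP, in electronic energy in the gas phase, moves the barrier, counted from the reactant at its lowest located minimum, by 0.4 kcal/mol: the two values count as about the same. The next level differs from the geometry's own in functional and basis set: going from B3LYP-D3(BJ)/def2-SVP to PBE0-D3(BJ)/def2-TZVP//B3LYP-D3(BJ)/def2-SVP, in electronic energy in the gas phase, lowers the barrier, counted from the reactant at its lowest located minimum, by 4.4 kcal/mol. Then comes a third functional on the original basis set: going from B3LYP-D3(BJ)/def2-SVP to ωB97X-D/def2-SVP//B3LYP-D3(BJ)/def2-SVP, in electronic energy in the gas phase, raises the barrier, counted from the reactant at its lowest located minimum, by 6.0 kcal/mol. One level remains, with its own functional and its own basis set: going from B3LYP-D3(BJ)/def2-SVP to M06-2X/6-31G(d)//B3LYP-D3(BJ)/def2-SVP, in electronic energy in the gas phase, raises the barrier, counted from the reactant at its lowest located minimum, by 6.2 kcal/mol.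

Now the heights themselves, in the same order. The step faces a barrier of 17.7 kcal/mol above the reactant at its lowest located minimum, in electronic energy at B3LYP-D3(BJ)/def2-SVP in the gas phase. Next comes a barrier of 12.8 kcal/mol above the reactant at its lowest located minimum, in electronic energy at B3LYP-D3(BJ)/def2-TZVP//B3LYP-D3(BJ)/def2-SVP in the gas phase. I write down a barrier of 18.1 kcal/mol above the reactant at its lowest located minimum, in electronic energy at PBE0-D3(BJ)/def2-SVP//B3LYP-D3(BJ)/def2-SVP in the gas phase. Then stands a barrier of 13.3 kcal/mol above the reactant at its lowest located minimum, in electronic energy at PBE0-D3(BJ)/def2-TZVP//B3LYP-D3(BJ)/def2-SVP in the gas phase. The calculation goes on with a barrier of 23.7 kcal/mol above the reactant at its lowest located minimum, in electronic energy at ωB97X-D/def2-SVP//B3LYP-D3(BJ)/def2-SVP in the gas phase. I close the barriers with a barrier of 23.9 kcal/mol above the reactant at its lowest located minimum, in electronic energy at M06-2X/6-31G(d)//B3LYP-D3(BJ)/def2-SVP in the gas phase.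

That leaves the other end of the path, the product against the reactant, in the same order of levels. I start with a 2.2 kcal/mol reaction energy between the reactant and the product, each at its lowest located minimum, in electronic energy at B3LYP-D3(BJ)/def2-SVP in the gas phase. Next comes a -11.8 kcal/mol reaction energy between the reactant and the product, each at its lowest located minimum, in electronic energy at B3LYP-D3(BJ)/def2-TZVP//B3LYP-D3(BJ)/def2-SVP in the gas phase. I write down a 0.5 kcal/mol reaction energy between the reactant and the product, each at its lowest located minimum, in electronic energy at PBE0-D3(BJ)/def2-SVP//B3LYP-D3(BJ)/def2-SVP in the gas phase. Then stands a -13.2 kcal/mol reaction energy between the reactant and the product, each at its lowest located minimum, in electronic energy at PBE0-D3(BJ)/def2-TZVP//B3LYP-D3(BJ)/def2-SVP in the gas phase. The calculation goes on with a 4.7 kcal/mol reaction energy between the reactant and the product, each at its lowest located minimum, in electronic energy at ωB97X-D/def2-SVP//B3LYP-D3(BJ)/def2-SVP in the gas phase. I end on a 6.2 kcal/mol reaction energy between the reactant and the product, each at its lowest located minimum, in electronic energy at M06-2X/6-31G(d)//B3LYP-D3(BJ)/def2-SVP in the gas phase.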